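Let us begin with what the forecaster could see: the structures, the bonds that change, the level, the medium and what was being asked. What it could not see was any number from the calculation. Here is the step: `C[Si:7](C)(C)[N:5](c1cc(F)cc(F)c1)[CH:2]=[O:3]>>C[Si:7](C)(C)[O:3]/[CH:2]=[N:5]/c1cc(F)cc(F)c1`. The step drawn here, read from left to right, is a 1,3-shift of a silyl group from nitrogen to oxygen.

Read the left side with me. Si7 carries three methyl groups and sits on N5. N5 also bears a phenyl ring with two fluorines and the formyl carbon C2, and C2 is double-bonded to O3. On the right, Si7 sits on O3 and C2 is double-bonded to N5. What has to change? Si7-O3 forms and Si7-N5 breaks. N5-C2 rises to a double bond, and C2-O3 drops to a single bond.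

What would you have reasoned from that? The forecaster pictured silicon sliding across the amide unit in one concerted move. It reasoned that silicon would briefly approach five-coordination, with both heteroatoms bound longer than normal. The forecaster argued that the fluorinated ring would pull on the nitrogen lone pair and loosen the silicon-nitrogen bond. The forecaster thought the formamide oxygen would be a good nucleophile toward silicon. It reasoned that the main cost would lie in the tight cycle and in bending the groups on silicon, and it guessed a figure for the barrier on that account.

Where should the transition state sit? The forecaster reasoned that a strong silicon-oxygen bond would replace a weaker silicon-nitrogen bond. It also reasoned that a carbon-nitrogen double bond would replace a stronger carbon-oxygen one. The driving force should then be moderate, and the transition state should be central. Si7-N5 should be stretched beyond its normal value, and Si7-O3 should still be longer than its final length. The forecaster expected the two lengths to be close to each other.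

Now to the calculation. How high is the climb? The level is ωB97M-V/def2-TZVP//B3LYP-D3(BJ)/def2-SVP in the gas phase and the energies are given in electronic energy with zero-point energy, unless something else is named; a barrier is counted from the minimum at the reactant end of the path. The calculation gives a barrier in electronic energy with zero-point energy above the minimum at the reactant end of the path at ωB97M-V/def2-TZVP//B3LYP-D3(BJ)/def2-SVP in the gas phase that comes to 17.9 kcal/mol. The blind forecast of 22.0 kcal/mol for the barrier in electronic energy with zero-point energy above the minimum at the reactant end of the path at ωB97M-V/def2-TZVP//B3LYP-D3(BJ)/def2-SVP in the gas phase came out 4.1 kcal/mol too high. Now compare the two ends of the step: the computed result is a reaction energy in electronic energy with zero-point energy between the minima at the two ends of the path at ωB97M-V/def2-TZVP//B3LYP-D3(BJ)/def2-SVP in the gas phase that comes to -0.6 kcal/mol. The path has a single stage.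

What does the geometry look like? Take the bond that breaks. The optimised structures have Si7-N5 measuring 1.83 Å at the reactant end of the path, and then Si7-N5 measuring 2.09 Å at the transition state. The forecast of 2.02 Å for Si7-N5 came out 0.07 Å too short, which counts as a hit. Turn to the bond that forms. Here you find Si7-O3 measuring 1.74 Å at the product end of the path, and then Si7-O3 measuring 2.05 Å at the transition state. The forecast of 1.98 Å for Si7-O3 came out 0.07 Å too short, which counts as a hit.

How are the electrons shared out? You need a scale for that. By bond order is meant the Wiberg bond order in the IAO basis, by charge the IAO charge, at B3LYP-D3(BJ)/def2-SVP. For the atom that leaves its partner, the calculation has a charge of -0.43 e on N5 at the reactant end of the path, and then a charge of -0.35 e on N5 at the transition state. The receiving atom shows a charge of -0.46 e on O3 at the reactant end of the path, and then a charge of -0.49 e on O3 at the transition state. The migrating atom shows a charge of 1.19 e on Si7 at the reactant end of the path, and then a charge of 1.20 e on Si7 at the transition state.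

And the bonds themselves? The migrating group is held by Si7-O3 with a bond order of 0.37 and Si7-N5 with a bond order of 0.43. The backbone of the amide unit has N5-C2 with a bond order of 1.48 and C2-O3 with a bond order of 1.41. How far have the bonds come? Si7-O3 stands at 53% of its change in bond order, and Si7-N5 stands at 43% of its change in bond order. The two forming and breaking bonds have made 48% of their change in bond order on average. The blind forecast that the transition state would be central holds: this is a central transition state.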